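`C[C@H:3](Cl)[C:7](=O)[N:1]=[N+:8]=[N-:2]`

How far along its path does the saddle point of this step lie, and where does that place the step among the others of its class?

The reacting carbon C3 carries a methyl group, a chlorine atom and a hydrogen atom, and its fourth bond goes to the carbonyl carbon C7. C7 bears the carbonyl oxygen and, through N1, the azide chain. Along that chain N1 is bonded to N8, which has a formal positive charge, and N8 is bonded to the terminal atom N2, which has a formal negative charge. The chlorine and the methyl group thus stand on the carbon next to the carbonyl group, and the three nitrogen atoms carry no substituent other than C7 on N1. No ring is drawn anywhere in the reactant or the products.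

The reaction as drawn is `C[C@H:3](Cl)[C:7](=O)[N:1]=[N+:8]=[N-:2]>>C[C@H:3](Cl)[N:1]=[C:7]=O.[N:8]#[N:2]`. As drawn, from left to right, this step is a Curtius rearrangement.

One molecule gives two here: the acyl azide `C[C@H:3](Cl)[C:7](=O)[N:1]=[N+:8]=[N-:2]` gives the isocyanate `C[C@H:3](Cl)[N:1]=[C:7]=O` and dinitrogen `[N:8]#[N:2]`. Reading the labels from one side to the other, two bonds break and one forms. C3-C7 breaks, which takes the carbon bearing the chlorine and the methyl group away from the carbonyl carbon. C3-N1 forms, which puts that same carbon on the nitrogen next door. N1-N8 breaks, which cuts the azide chain and releases N8 and N2 as a separate molecule.

Two further bonds change their order as drawn. C7-N1, a single bond in the reactant, rises to a double bond in the isocyanate, where C7 stands between N1 and the carbonyl oxygen. N8-N2, drawn as a double bond in the reactant, rises to the triple bond of dinitrogen. The formal charges on N8 and N2 are gone from the products as drawn. C3 is a stereocentre on both sides and is drawn with the same sense, N1 taking the place of C7 among its four neighbours.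

A bond's progress is the share made of its change in Wiberg bond order from end to end of the path; the energies, electronic, in the gas phase, at B3LYP-D3(BJ)/def2-SVP, count from the minimum at the reactant end of the path. The step has a barrier of 36.2 kcal/mol and a reaction energy of -49.6 kcal/mol. At the saddle point C3-N1 measures 2.18 Å (bond order 0.16), C3-C7 measures 1.62 Å (bond order 0.74) and N1-N8 measures 1.81 Å (bond order 0.46). At the saddle point the three forming and breaking bonds have come 35% of their way on the mean; its class, 165 steps computed alike, has a median of 35%, with eight of ten from 33% to 36%: this step lies at that median. Of these steps the half with a reaction energy of -47.7 kcal/mol or under has its saddle points at a median of 35%, the other half at 35%: within a point of each other: in this class the two halves do not part; this step is of the more downhill half. Three classes, computed alike and ordered by their median reaction energies, each with that median and, behind it, the median of how far the bonds have come at its saddle points: this step's class, 165 steps: -47.7 kcal/mol, 35%; a propargyl Claisen-type [3,3]-sigmatropic rearrangement to an allene, 120 steps: -24.9 kcal/mol, 38%; a cheletropic loss of carbon monoxide from a cyclic ketone to a diene, 333 steps: +28.4 kcal/mol, 58%. Eight of ten or more of the steps of this step's class keep within 2 points of its median; allow for as much on a next step of the class. With the geometries unchanged, a better level, ωB97M-V/def2-TZVP, gives this step a barrier of 27.8 kcal/mol and a reaction energy of -57.5 kcal/mol. At ωB97M-V/def2-TZVP the median reaction energy for this step's class would be about -56 kcal/mol in place of -47.7 kcal/mol.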